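The reactant `CC[C:6]([CH2:7][O:3][CH:4]=[CH2:9])=[CH2:1]` is an ether in which O3 joins two unsaturated fragments. On one side O3 carries a vinyl group made of C4 and the terminal methylene C9. On the other side it is bonded to the methylene C7, which is attached to C6. C6 bears an ethyl group and is doubly bonded to the terminal methylene C1. The chain from C9 through C4, O3, C7 and C6 to C1 counts six atoms, so joining its two ends closes a ring of six reacting atoms, and the calculation treats the chair shape of that ring. In the product `CC[C:6](=[CH2:7])[CH2:1][CH2:9][CH:4]=[O:3]` the bond C9-C1 forms and the bond O3-C7 breaks. C4-O3 rises to a double bond, and C7-C6 rises to a double bond. C9-C4 drops to a single bond, and C6-C1 drops to a single bond. The outcome as drawn is an aldehyde whose chain ends in a methylene group on the carbon that still holds the ethyl group.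

From the structures alone, the forecaster reasoned that the ethyl group on C6 would have a slight electronic effect on the two bonds that are made and broken. It therefore expected a barrier close to that of the unsubstituted parent ether. The forecaster argued that the lone pair on oxygen would help to loosen the carbon-oxygen bond, so that its breaking should run ahead of the making of the carbon-carbon bond. The forecaster thought that the gain of a carbonyl group would release much energy, and that the transition state should therefore be early. It also expected a single transition state with no intermediate along the way.

Two conventions are needed to follow the path. For energies, unless something else is named, an energy here is an electronic energy at B3LYP-D3(BJ)/def2-SVP in the gas phase, and a barrier is counted from the minimum at the reactant end of the path. For the bonds, by bond order is meant the Wiberg bond order in the IAO basis.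

The place to look on the reactant side of the summit is the pair of contacts being made and broken: at 27% of the stretch of the path in which the bonds change the electronic energy at B3LYP-D3(BJ)/def2-SVP in the gas phase is 24.6 kcal/mol above the minimum at the reactant end of the path, with C9-C1 at 2.47 Å (bond order 0.16), O3-C7 at 1.75 Å (0.65). The next thing to ask is how high the summit stands. The path passes over a barrier in electronic energy above the minimum at the reactant end of the path at B3LYP-D3(BJ)/def2-SVP in the gas phase that comes to 27.8 kcal/mol. On the same geometries, a second functional yields a barrier in electronic energy above the minimum at the reactant end of the path at ωB97M-V/def2-TZVP//B3LYP-D3(BJ)/def2-SVP in the gas phase that comes to 32.8 kcal/mol. Regarding the height, the blind forecast of 29.0 kcal/mol for the barrier in electronic energy above the minimum at the reactant end of the path at B3LYP-D3(BJ)/def2-SVP in the gas phase lies 1.2 kcal/mol over the calculated value and counts as a hit.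

Where along the stretch does this summit lie? The transition state comes at 42% of the stretch of the path in which the bonds change. On its position, the blind forecast that the transition state would be early does not hold: judged by how far the bond changes have come, the transition state is central.

Beyond the summit the same two contacts are again what to watch, now on the product side: at 75% of the stretch of the path in which the bonds change the electronic energy at B3LYP-D3(BJ)/def2-SVP in the gas phase is 14.4 kcal/mol above the minimum at the reactant end of the path, with C9-C1 at 1.94 Å (bond order 0.74), O3-C7 at 2.24 Å (0.12).

How do the two bonds share the stretch? O3-C7 is half changed at 39% of the stretch of the path in which the bonds change, and C9-C1 is half changed at 55% of that stretch. As to the sequence, the blind forecast that O3-C7 would change before C9-C1 along the path has the numbers leaning its way: they put O3-C7 ahead, though not by enough on every measure for a firm call. The forecast that the path would run in one stage holds: the path has a single stage.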